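Note to self, start with the groups at the reacting atoms, read straight off the drawing: `CCC(=O)c1cccc[c:6]1[O:3]/[C:7](C)=[N:9]/C>>CCC(=O)c1cccc[c:6]1[N:9](C)[C:7](C)=[O:3]`. As drawn, from left to right, this step is a Chapman rearrangement.

The left-hand molecule is an aryl imidate, one molecule with no partner and no formal charge anywhere. C6 is a carbon of a benzene ring, and the ring carbon right next to it carries a propanoyl group, a ketone with an ethyl chain on its carbonyl carbon. C6 bears O3, which is singly bonded to C7. C7 has a methyl group and a double bond to N9, and N9 has a methyl group of its own. Worth keeping in view: O3 and N9 are both attached to C7, which puts N9 two bonds from O3 and three bonds from C6.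

Now the changes. C6-O3 breaks and C6-N9 forms: C6 passes from O3 to N9. On the other side of the unit, O3-C7 rises to a double bond and C7-N9 drops to a single bond. The right-hand molecule is an isomer of the left-hand one, an amide with C7 as its carbonyl carbon and O3 as its carbonyl oxygen. Its nitrogen, N9, carries three carbon groups: the ring, a methyl group and the acetyl group.

No structure was relaxed in a solvent model: each such model acts on the gas-phase geometries as they are; the level is B3LYP-D3(BJ)/def2-SVP throughout, and the kind of energy is electronic; barriers are heights above the reactant at its lowest located minimum. This step has a barrier of 33.7 kcal/mol in the gas phase and one of 33.2 kcal/mol in a conductor-like polarizable continuum model of acetonitrile, a shift of -0.5 kcal/mol with the change of medium. In the class as counted, 151 steps, the median shift of the barrier is -2.1 kcal/mol; eight of ten lie between -3.5 kcal/mol and -1.1 kcal/mol; this step belongs to those counted and lies above that span. Should a further step of the class come up, the class's rule gives that step's barrier in the conductor-like model of acetonitrile as the one in the gas phase less 2.1 kcal/mol; the margin that goes with the estimate is 1.4 kcal/mol (so far does the span reach from its median); the margin tells how well the one medium's barrier can stand in for the other's, nothing on the continuum model's accuracy; with 1.4 kcal/mol of margin on 2.1 kcal/mol, eight cases of ten share the sign of the shift, while its size runs from -3.5 kcal/mol to -1.1 kcal/mol. Taking this step as the case, 33.7 kcal/mol less 2.1 kcal/mol is 31.6 kcal/mol; computed in the conductor-like model of acetonitrile, the barrier is 33.2 kcal/mol; the gap, 1.6 kcal/mol, lies outside the margin; without the 2.1 kcal/mol of the rule the gap is 0.5 kcal/mol, the smaller of the two: here the 2.1 kcal/mol takes the estimate further off.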